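Start with the groups, reading them straight off the reaction as drawn: `C[C:6](=[O:2])[CH:9]=[C:1]=[O:10].Clc1cccc([C:7]#[CH:4])c1>>C[c:6]1[o:2][cH:4][c:7](-c2cccc(Cl)c2)[c:1](=[O:10])[cH:9]1`. What sits on the reacting atoms of the left-hand molecule? C6 is a ketone carbon: it carries a methyl group, is double-bonded to O2, and is joined to C9. C9 bears one hydrogen and no other group, and it stands between C6 and C1. C1 is the central carbon of the ketene unit, with one double bond to C9 and another to O10, and it bears no hydrogen. And the partner? It is an alkyne with a terminal carbon, C4, which bears one hydrogen, and an inner carbon, C7, which bears an aryl ring. That aryl ring is a benzene ring with one chlorine, placed meta to the ring carbon that holds the alkyne.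

As drawn, from left to right, this step is a [4+2] cycloaddition of an alpha-oxoketene with an alkyne to a 4H-pyran-4-one.

Now count the bonds you have to draw. Two bonds form: O2-C4 and C1-C7. Which atom meets which? O2, the ketone oxygen, goes to the hydrogen-bearing end of the alkyne, and C1, the ketene carbon, goes to the aryl-bearing end. Walk round the new ring and you meet C6, O2, C4, C7, C1, C9, and then C6 again. The product therefore holds a six-membered ring with one oxygen in it.

What becomes of the bonds already there? O2-C6 drops to a single bond. C9-C1 drops to a single bond as well. C6-C9 rises to a double bond. C4-C7, a triple bond in the alkyne, is drawn as a double bond in the product.

And where do the groups end up? The methyl group stays on C6, which now has the ring oxygen O2 as a neighbour. The aryl ring stays on C7, next to C1, and C1 holds O10 as its carbonyl oxygen. C4 keeps its hydrogen and is bonded to O2 and C7. C9 keeps its hydrogen between C6 and C1. No bond to the chlorine changes.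

How far a bond has come means the share that it has made of its change in Wiberg bond order between the path's two ends; energies are electronic, at B3LYP-D3(BJ)/def2-SVP, in the gas phase, counted from the complex of the two partners.

22.9 kcal/mol up to the saddle point, -56.2 kcal/mol from end to end of the path.

The saddle point has O2-C4 at 2.06 Å (bond order 0.27) and C1-C7 at 2.21 Å (bond order 0.26).

On the mean the two forming bonds have come 24% of their way at the saddle point; the 244 steps of its class computed alike show a median of 24%, eight of ten between 15% and 27%: this step lies inside that span.

Halved at the median of their reaction energies, -58.4 kcal/mol, these steps show a median of 23% at the saddle points of the more downhill half and of 25% in the other half: in this class the bonds have come less far at the saddle points of the more downhill steps; this step is of the less downhill half.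

Its class beside two others computed alike, in the order of their median reaction energies; each gives that median and the median of how far the bonds have come at the saddle points: this step's class, 244 steps: -58.4 kcal/mol, 24%; a transfer of two hydrogens from an amine borane to a carbonyl group, 151 steps: -16.4 kcal/mol, 38%; a 1,3-dipolar cycloaddition of a diazo compound to a nitrile, 53 steps: -10.0 kcal/mol, 33%.

In 0 of every 100 steps of this step's class the bond that stands in O2-C4's place is further along at the saddle point than the one in C1-C7's, in 67 the other way round; in 33 the two are level or no call can be made; in this step the two are level.

Within 9 points of the median of this step's class: there lie eight of ten or more of its steps, and so much a next step of the class has to allow for; less far the more downhill that next step is.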